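In `Clc1cccc([C:8]([CH:2]=[C:9]=[O:4])=[O:5])c1.C[C:7]#[C:10]C>>C[c:7]1[o:5][c:8](-c2cccc(Cl)c2)[cH:2][c:9](=[O:4])[c:10]1C` the bonds that have to be made are O5-C7 and C9-C10, and no pair of atoms has to part completely. As drawn, from left to right, this step is a [4+2] cycloaddition of an alpha-oxoketene with an alkyne to a 4H-pyran-4-one. On the left stand two molecules. `[O:4]=[C:9]=[CH:2][C:8](=[O:5])c1cccc(Cl)c1` is the alpha-oxoketene, in which the ketone carbon C8 carries O5 and a benzene ring with a chlorine atom meta to the point of attachment, while the ketene carbon C9 carries O4. Between them lies C2, with one hydrogen. `C[C:7]#[C:10]C` is the alkyne, whose triple bond C7-C10 has a methyl group at each end. The four atoms O5, C8, C2 and C9 of the ketene and the two atoms C7 and C10 of the alkyne make up the new ring. On the right stands one molecule, `C[c:7]1[o:5][c:8](-c2cccc(Cl)c2)[cH:2][c:9](=[O:4])[c:10]1C`, whose six-membered ring holds O5 as its single heteroatom and C9 as a ring carbonyl carbon across from it, with O4 outside the ring. O5-C8, the ketone double bond, drops to a single bond. C2-C9 drops to a single bond, and C8-C2 rises to a double bond. C7-C10 is a double bond on the product side. Geometries, harmonic frequencies and energies are all computed at B3LYP-D3(BJ)/def2-SVP in the gas phase; for both reaction energies the reactant side's energy is taken off the product side's: a difference between the separate, relaxed molecules of the two sides; the class is one in which two molecules become one; each species counts as an ideal gas at 1 atm, 298.15 K. For this step the calculation gives a reaction energy of -61.2 kcal/mol in electronic energy and of -42.6 kcal/mol in free energy: its correction is +18.6 kcal/mol. By itself the entropy term is +15.0 kcal/mol: of two molecules' translation and rotation only one molecule's is left in the product; the rest of the correction, +3.6 kcal/mol, is zero-point energy and thermal enthalpy. Class aside, over 22,021 computed steps in which two molecules become one, none larger than 28 non-hydrogen atoms, the median of the corrections is +18.1 kcal/mol and four in five fall between +16.1 kcal/mol and +19.7 kcal/mol; where no class is known, add 18.1 kcal/mol to the electronic reaction energy and keep a margin of 2.0 kcal/mol. That margin comes from the classes counted, most of them cycloadditions, and does not hold for every class: many steps that join two molecules add only about 15 kcal/mol. +18.8 kcal/mol is the median correction of 277 counted steps of this one class; four in five of them lie from +17.5 kcal/mol to +20.1 kcal/mol; the step told here stands inside that range. Knowing the class sharpens the estimate: add 18.8 kcal/mol to the electronic reaction energy of a further step to reach the one in free energy, margin 1.3 kcal/mol (how far that range reaches from its median); neither margin says how accurate a reaction energy is at this level: each measures the spread of the correction. For this step the coarser estimate is -43.1 kcal/mol, the computed value -42.6 kcal/mol: 0.5 kcal/mol away, inside the coarser rule's margin of 2.0 kcal/mol. Worked with the class's median, -61.2 kcal/mol plus 18.8 kcal/mol comes to -42.4 kcal/mol, 0.2 kcal/mol from the computed -42.6 kcal/mol, inside the class's margin of 1.3 kcal/mol; on this step the class's rule is the closer of the two.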